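The step as drawn is `CCC[C:3](=[O:6])/[CH:9]=[CH:4]\[O:5][C:1](C)=O>>CCC/[C:3]([O:6][C:1](C)=O)=[CH:9]/[CH:4]=[O:5]`. On the left, C1 is the carbonyl carbon of an acetyl group, and it sits on O5. O5 is bonded to C4, and C4 is double-bonded to C9. C9 is joined to C3, the ketone carbon, which carries O6 and a propyl chain. So the acetyl group starts on one oxygen, with the other oxygen three carbons along the chain. On the right, the acetyl group sits on O6. O6-C1 forms and O5-C1 breaks. C3-C9 rises to a double bond and C4-O5 rises to a double bond, leaving an aldehyde at C4, while O6-C3 drops to a single bond and C9-C4 drops to a single bond. The step drawn here, read from left to right, is a 1,5-shift of an acyl group between the two oxygens of an enol ester of a 1,3-dicarbonyl compound.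

How high is the pass that the acetyl group crosses on its way from O5 to O6? And what becomes of that figure when the kind of energy, the method or the surroundings are changed? The setting, unless another is named: electronic energy, ωB97M-V/def2-TZVP//B3LYP-D3(BJ)/def2-SVP, the gas phase, with a barrier measured from the reactant at its lowest located minimum. For this step the calculation finds a 17.2 kcal/mol barrier in electronic energy above the reactant at its lowest located minimum at ωB97M-V/def2-TZVP//B3LYP-D3(BJ)/def2-SVP in the gas phase.

Now the kinds of energy, one at a time. With zero-point energy counted, the step shows a 16.9 kcal/mol barrier in electronic energy with zero-point energy above the reactant at its lowest located minimum at ωB97M-V/def2-TZVP//B3LYP-D3(BJ)/def2-SVP in the gas phase. On the geometry's own method, going from electronic energy to electronic energy with zero-point energy at B3LYP-D3(BJ)/def2-SVP in the gas phase moves the barrier, counted from the reactant at its lowest located minimum, by 0.3 kcal/mol: the two values count as about the same. The enthalpy of activation is the heat content of the saddle point minus that of the reactant, with vibrational and thermal motion included. The step has a 16.2 kcal/mol barrier in enthalpy above the reactant at its lowest located minimum at ωB97M-V/def2-TZVP//B3LYP-D3(BJ)/def2-SVP in the gas phase. As a shift, going from electronic energy to enthalpy at B3LYP-D3(BJ)/def2-SVP in the gas phase moves the barrier, counted from the reactant at its lowest located minimum, by 1.0 kcal/mol: the two values count as about the same. Free energy comes next, and here the step carries an 18.6 kcal/mol barrier in free energy (harmonic, 1 atm) above the reactant at its lowest located minimum at ωB97M-V/def2-TZVP//B3LYP-D3(BJ)/def2-SVP in the gas phase. Going from electronic energy to free energy (harmonic, 1 atm) at B3LYP-D3(BJ)/def2-SVP in the gas phase raises the barrier, counted from the reactant at its lowest located minimum, by 1.4 kcal/mol. A change of standard state gives an 18.6 kcal/mol barrier in free energy (harmonic, 1 M) above the reactant at its lowest located minimum at ωB97M-V/def2-TZVP//B3LYP-D3(BJ)/def2-SVP in the gas phase. A separate treatment of the low modes gives an 18.0 kcal/mol barrier in free energy (low modes after Grimme, 1 atm) above the reactant at its lowest located minimum at ωB97M-V/def2-TZVP//B3LYP-D3(BJ)/def2-SVP in the gas phase. With both changes in place, the step shows an 18.0 kcal/mol barrier in free energy (low modes after Grimme, 1 M) above the reactant at its lowest located minimum at ωB97M-V/def2-TZVP//B3LYP-D3(BJ)/def2-SVP in the gas phase.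

What does the choice of method do to the bare electronic figure? Level after level on the same structures (the saddle point and the minima on both sides, from B3LYP-D3(BJ)/def2-SVP), the barrier in electronic energy above the reactant at its lowest located minimum in the gas phase reads 14.6 kcal/mol at B3LYP-D3(BJ)/def2-SVP, 15.4 kcal/mol at B3LYP-D3(BJ)/def2-TZVP, 15.9 kcal/mol at PBE0-D3(BJ)/def2-TZVP, 17.8 kcal/mol at ωB97X-D/6-311+G(d,p) and 17.2 kcal/mol at ωB97M-V/def2-TZVP. Taken one by one, from B3LYP-D3(BJ)/def2-SVP to B3LYP-D3(BJ)/def2-TZVP//B3LYP-D3(BJ)/def2-SVP the barrier, counted from the reactant at its lowest located minimum, moves by 0.8 kcal/mol: the two values count as about the same; both barriers are in electronic energy in the gas phase. Next, from B3LYP-D3(BJ)/def2-SVP to PBE0-D3(BJ)/def2-TZVP//B3LYP-D3(BJ)/def2-SVP the barrier, counted from the reactant at its lowest located minimum, rises by 1.3 kcal/mol; both barriers are in electronic energy in the gas phase. Then, from B3LYP-D3(BJ)/def2-SVP to ωB97X-D/6-311+G(d,p)//B3LYP-D3(BJ)/def2-SVP the barrier, counted from the reactant at its lowest located minimum, rises by 3.2 kcal/mol; both barriers are in electronic energy in the gas phase.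

What about a surrounding solvent? Going from the gas phase to a conductor-like polarizable continuum model of toluene at B3LYP-D3(BJ)/def2-SVP, in electronic energy, moves the barrier, counted from the reactant at its lowest located minimum, by 0.7 kcal/mol: the two values count as about the same. With the second model, going from the gas phase to the SMD (solvation model based on density) continuum model of toluene at B3LYP-D3(BJ)/def2-SVP, in electronic energy, moves the barrier, counted from the reactant at its lowest located minimum, by 0.2 kcal/mol: the two values count as about the same. For the polar case, going from the gas phase to a conductor-like polarizable continuum model of acetonitrile at B3LYP-D3(BJ)/def2-SVP, in electronic energy, raises the barrier, counted from the reactant at its lowest located minimum, by 1.2 kcal/mol. In the last variant, going from the gas phase to the SMD (solvation model based on density) continuum model of acetonitrile at B3LYP-D3(BJ)/def2-SVP, in electronic energy, moves the barrier, counted from the reactant at its lowest located minimum, by 0.5 kcal/mol: the two values count as about the same.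

The step shows a 1.9 kcal/mol reaction energy in electronic energy between the minima at the two ends of the path at ωB97M-V/def2-TZVP//B3LYP-D3(BJ)/def2-SVP in the gas phase. The path has a 0.7 kcal/mol reaction energy in electronic energy between the minima at the two ends of the path at B3LYP-D3(BJ)/def2-SVP in the gas phase.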